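The forecaster thought first of a saturated carbon shifting from one terminus to another. We have the reaction on the board, `[H]/[N:6]=[C:1](/[C:7](C)=[C:9]=N)[CH2:3]C>>[H]/N=[C:9](\[C:7](C)=[C:1]=[NH:6])[CH2:3]C`, and what anyone can read off it is short. In the reactant `[H]/[N:6]=[C:1](\[CH2:3]C)[C:7](C)=[C:9]=N` the ethyl carbon C3 is bonded to the imine carbon C1. In the product `[H]/N=[C:9](/[CH2:3]C)[C:7](C)=[C:1]=[NH:6]` it is bonded to C9. The C3-C1 bond breaks and the C3-C9 bond forms, and C7, which bears a methyl group, is bonded to both C1 and C9. The reacting atoms C3, C1, C7 and C9 make a ring of four at the saddle point.

The forecaster reasoned that a ring this small would be hard on a migrating carbon that has no lone pair and no pi system of its own. It reasoned that C3 would have to be weakly bonded to both termini at once, and that its overlap with two atoms set apart from each other would be poor. The forecaster expected the two nitrogen atoms to take up electron density and to soften the cost somewhat. The barrier was expected to be large all the same. The forecaster judged the two sides to be the same kind of molecule, so it expected a thermoneutral step. From that it inferred that the transition state should be central, with the two changing bonds stretched to equal lengths.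

Now we turn to the calculation, beginning with geometry. At the saddle point the calculation gives 2.25 Å for C3-C9 and 2.13 Å for C3-C1 at the transition state. For how much bonding is left in those contacts we need a convention: charges are IAO charges and bond orders are Wiberg bond orders in the IAO basis, at B3LYP-D3(BJ)/def2-SVP on the data set's geometries. On that scale the calculation gives a C3-C9 bond order of 0.35 at the transition state and a C3-C1 bond order of 0.38. On how far each has come: C3-C9 has made 35% of its change in bond order, and C3-C1 has made 62% of its change in bond order. On the average: the two forming and breaking bonds have made 48% of their change in bond order on average. The backbone of the ring shows a C1-C7 bond order of 1.32 and a C7-C9 bond order of 1.35. For the migrating carbon the calculation gives a charge of -0.39 e on C3, and for the termini a charge of 0.26 e on C1 and a charge of 0.24 e on C9.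

Then the energies, and here too a convention: barriers are counted from the reactant as the data set optimised it on its own; unless something else is named they are given in electronic energy, in the gas phase, at B3LYP-D3/TZVP. The saddle point and the energies, at B3LYP-D3/TZVP, come from the RGD1 data set, which assigned the saddle point to this reaction with a trained classifier and reports no path followed from it at a DFT level; ours, on the data set's geometries, are the bond orders and charges, at B3LYP-D3(BJ)/def2-SVP. For the forward direction the calculation gives a 70.2 kcal/mol barrier in electronic energy at B3LYP-D3/TZVP in the gas phase (above the reactant as the data set optimised it on its own). Between the two sides it gives a reaction energy of 0.0 kcal/mol in electronic energy at B3LYP-D3/TZVP in the gas phase (between the molecules of the two sides, each as the data set optimised it on its own). For the way back it gives a reverse barrier of 70.2 kcal/mol in electronic energy at B3LYP-D3/TZVP in the gas phase (above the product as the data set optimised it on its own).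

That leaves us to go through the items one at a time. On the forming bond: the blind forecast of 2.15 Å for C3-C9 at the transition state came out 0.10 Å too short, which counts as a hit. On the breaking bond: the forecast of 2.15 Å for C3-C1 came out 0.02 Å too long, which counts as a hit. On the position of the saddle point: the blind forecast that the transition state would be central holds: this is a central transition state. On the barrier: the blind forecast of 48.0 kcal/mol for the barrier in electronic energy at B3LYP-D3/TZVP in the gas phase (above the reactant as the data set optimised it on its own) came out 22.2 kcal/mol too low.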